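As drawn in `C[C:5](C)=[CH:6]/[C:7](O)=[CH:2]/N>>C[C:5]1(C)[CH:6]=[C:7](O)[CH:2]1N`, the reacting atoms are four carbons in a row: C5 carries two methyl groups, C6 a hydrogen, C7 a hydroxyl group, and C2 a hydrogen and an amino group. A carbon-carbon bond forms, a carbon-carbon single bond becomes a double bond and two carbon-carbon double bonds become single bonds: this step and the other members of its class, steps that start from one molecule, taken from a public data set and computed anew, share this pattern of bonds. In the steps of one class the same bonds change and the same ones share an atom; the members have at most 10 non-hydrogen atoms. The reactant is an open-chain conjugated diene: C5-C6 and C7-C2 are its double bonds, and the single bond C7-C6 links them. The hydroxyl group and the amino group stand on the two carbons of C7-C2, and that one double bond is both an enol unit and an enamine unit. C5 and C2 are the two ends of the diene. Between these ends the new bond C5-C2 forms. C5-C6 drops to a single bond, as does C7-C2, and C7-C6 rises to a double bond. At the saddle point, C5, C6, C7 and C2 form a ring of four atoms. The product is a cyclobutene: C5, now a saturated ring carbon, bears the two methyl groups, and C2, also saturated, bears the amino group and a hydrogen, while the alkene carbons C7 and C6 bear the hydroxyl group and a hydrogen. The enol unit of the product lies in the ring, and its amino group is an amine. One level throughout, B3LYP-D3(BJ)/def2-SVP, gas phase, geometries and harmonic frequencies included; in this class one molecule passes through the saddle point; each barrier is taken from the minimum at the reactant end of the path. To the electronic barrier is added the change in zero-point energy, the energy that a molecule's vibrations keep even at absolute zero. This step's barrier goes from 36.9 kcal/mol in electronic energy to 35.7 kcal/mol with zero-point energy: by -1.2 kcal/mol. 344 steps counted for the class: a median correction of -1.3 kcal/mol, four in five between -1.8 kcal/mol and -0.8 kcal/mol; this step's correction lies inside that range. With only the electronic barrier of a further step in hand: take off 1.3 kcal/mol, keep 0.5 kcal/mol as margin; at least four of five counted steps lay inside. Here: 35.6 kcal/mol with the median correction, 35.7 kcal/mol by the calculation: 0.1 kcal/mol apart, inside the margin.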